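`CC(C)/[CH:8]=[S+:9]/[O-:6].CC[C:1](C)=[CH2:5]>>CC[C@:1]1(C)[C@H:8](C(C)C)[S:9][O:6][CH2:5]1`

`CC(C)/[CH:8]=[S+:9]/[O-:6].C[C:1](C(F)(F)F)=[CH2:5]>>CC(C)[C@H:8]1[S:9][O:6][CH2:5][C@@:1]1(C)C(F)(F)F`

Each of the two reactions drawn here, read from left to right, is a 1,3-dipolar cycloaddition of a sulfine (a thiocarbonyl oxide) to an alkene.

What stays the same in both reactions is the dipole and the pair of atoms on each partner that it joins. In the ethyl member and the trifluoromethyl member alike, the dipole is the sulfine `CC(C)/[CH:8]=[S+:9]/[O-:6]`, a chain of carbon C8, sulfur S9 and oxygen O6, with a formal positive charge on S9, a formal negative charge on O6 and an isopropyl group on C8. The alkene in each case has a terminal methylene carbon, C5, double-bonded to C1, and C1 carries a methyl group. Two bonds form: C8-C1 and O6-C5. C8-S9 drops to a single bond, and C1-C5 drops to a single bond. Sulfur and oxygen stay joined to each other. One group differs. C1 carries an ethyl group in the ethyl member, `[CH2:5]=[C:1](C)CC`, and a trifluoromethyl group in the trifluoromethyl member, `[CH2:5]=[C:1](C)C(F)(F)F`. The changed group sits directly on a reacting atom, C1, one end of the new bond C8-C1. Each product is a saturated five-membered ring running C1, C8, S9, O6, C5 and back to C1. In that ring C1 has four carbon neighbours, and C8 keeps its isopropyl group and its hydrogen.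

The level B3LYP-D3(BJ)/def2-SVP and the gas phase hold for every barrier here; two barriers that lie 1.0 kcal/mol or less apart count as too close to call; both kinds of energy rest on the geometries computed at B3LYP-D3(BJ)/def2-SVP, and the harmonic frequencies are computed there too; for either member a barrier is the height above the separated molecules; to get the zero-point-corrected energy, the harmonic vibrations' zero-point energy is added to the electronic energy.

In electronic energy, the ethyl member has a barrier of 12.5 kcal/mol and the trifluoromethyl member one of 8.6 kcal/mol; between the two lies a gap of 3.9 kcal/mol, the trifluoromethyl member being the lower.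

In the zero-point-corrected energy the calculation gives 14.0 kcal/mol for the ethyl member and 10.0 kcal/mol for the trifluoromethyl member; the gap is 4.0 kcal/mol, and the lower barrier is the trifluoromethyl member's.

The change from electronic energy to the zero-point-corrected energy moves the ethyl member's barrier by +1.5 kcal/mol and the trifluoromethyl member's by +1.4 kcal/mol; the gap between the two, counted as the trifluoromethyl member's barrier less the ethyl member's, changes from -3.9 kcal/mol to -4.0 kcal/mol, by 0.1 kcal/mol.

Among 436 counted pairs that 356 reactions of the class form, the sizes of the moves have these medians: 1.5 kcal/mol for a barrier, 0.1 kcal/mol for a gap; for eight of ten gaps the move is 0.3 kcal/mol or less; of the 297 pairs whose gap is called in electronic energy, the order is kept in the zero-point-corrected energy by 288, turned round by none and too close to call for 9; this pair is one of those counted.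

For a further pair of this class, carry the gap over from electronic energy to the zero-point-corrected energy unchanged and allow 0.3 kcal/mol, which covers eight cases of ten; against a gap's 0.1 kcal/mol, a barrier's own median move is 1.5 kcal/mol: twice as much or more; these numbers are on the change of the kind of energy alone, not on how true the harmonic treatment is.

Here the gap moves by 0.1 kcal/mol and so lies within the 0.3 kcal/mol that eight of ten keep; and the order stands: the lower barrier is the trifluoromethyl member's in electronic energy and in the zero-point-corrected energy.

How often such an estimate holds was counted on some computed cases of the class; for further cases it may hold less often.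

The def2-SVP basis is too small for the bonds of oxidised sulfur. B3LYP-D3(BJ)/def2-SVP puts the electronic barriers too low: on the same geometries ωB97M-V/def2-TZVP gives 24.1 kcal/mol for the ethyl member and 21.0 kcal/mol for the trifluoromethyl member.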